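Let us put the step on the board: `C[c:1]1[n:3][n:5][c:8](-c2ccc(C(=O)Nc3nc(N)c4c(Cl)cccc4n3)cc2)[n:9][n:10]1.C1C[C@@H]2C[C@H]1[CH:7]=[CH:2]2>>C[C@:1]12[N:3]=[N:5][C@:8](c3ccc(C(=O)Nc4nc(N)c5c(Cl)cccc5n4)cc3)([N:9]=[N:10]1)[C@@H:7]1[C@H]3CC[C@H](C3)[C@H:2]21`. The forecaster pictured the electron-poor tetrazine ring as the diene and the norbornene alkene as the dienophile. Read left to right, the step is a cycloaddition of an alkene to a tetrazine, as far as the bicycle that still holds nitrogen. The forecaster saw the drawings, the changing bonds, the method and the questions, but no number. Let us stand there too, with nothing but the drawing in front of us.

We read the drawing together. The six-membered ring of the substrate runs C1, N3, N5, C8, N9, N10. C1 carries the methyl group, and C8 carries the aryl ring with its amide. In the norbornene, C2 and C7 are the two alkene carbons. Across the drawing C8-C7 and C1-C2 form, C7-C2 becomes single, and N3-N5 and N9-N10 rise to double bonds. In the product, two bridges of two nitrogens each link C1 and C8.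

What height do we give the step? The forecaster reasoned that the tetrazine would offer a low-lying empty orbital with large coefficients on the ring carbons. It expected a raised filled orbital on the norbornene alkene. The forecaster judged that both features would keep the barrier down. The methyl group on C1 was thought to act as a mild donor and to deactivate the ring slightly. The aryl group on C8 was thought to be mildly withdrawing and to compensate in part. The forecaster also expected dispersion attraction to help as the reactants approach, and it reasoned that an electronic energy would carry no entropy penalty. The forecaster concluded with a single figure for the barrier.

And the two forming bonds? The forecaster expected them to differ because the two ring carbons differ. It reasoned that attack at C1 would spread negative charge onto the ring nitrogens and onto C8, where the aryl group could stabilize it through conjugation. It also expected C1 to be the easier carbon to reach with only a small methyl group on it, while approach to C8 should meet the ortho hydrogens of the aryl ring. That ring would also have to twist as C8 pyramidalizes. The forecaster concluded that C1-C2 should be the shorter forming bond at the saddle point and C8-C7 the longer, with a figure for each.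

Now we turn to the calculation. The structures and energies were taken from a neural network potential named OrbMol v2. The potential mimics ωB97M-V with def2-TZVPD. Geometries and energies both carry a correction from a small network taught on like steps at the potential's target DFT level. Numbers mean gas-phase electronic energy, measured from the isolated molecules. Between the two sides of the drawing we find a -29.1 kcal/mol reaction energy between the isolated, relaxed molecules of the two sides. On the board we now write a barrier that comes to 8.1 kcal/mol. The blind guess of 9.0 kcal/mol for the barrier lies 0.9 kcal/mol over the calculated value. The path started from one initial conformer.

Next we look at the bonds themselves. GFN2-xTB provided the Wiberg bond orders and the charges. The two forming bonds show a C8-C7 bond order of 0.26 in the transition state and a C1-C2 bond order of 0.30. The alkene carbons have a C7-C2 bond order of 1.51. Around C8 we find an N5-C8 bond order of 1.22 and a C8-N9 bond order of 1.26. Around C1 we find a C1-N3 bond order of 1.21 and a C1-N10 bond order of 1.25. Between the nitrogens we read an N3-N5 bond order of 1.56 and an N9-N10 bond order of 1.51. The substrate has taken up electron density at the transition state, and the norbornene has given up electron density at the transition state.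

Now the distances. Our reference comes from the far side of the drawing: a C8-C7 distance of 1.56 Å in the path's last minimum and a C1-C2 distance of 1.55 Å at the product end of the path. Against that reference we set a C8-C7 distance of 2.20 Å at the saddle point. For this bond, the forecast of 2.29 Å for C8-C7 is 0.09 Å longer than the calculated value. C1-C2 at the transition state, 2.14 Å, is shorter than C8-C7, 2.20 Å. The blind guess of 2.18 Å for C1-C2 in the transition state is 0.04 Å longer than the calculated value.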